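The forecaster pictured `C(C)(C)(c1cc(cc(C(C)(C)C)[c:3]1[O-:1])-c1onc(n1)CNC)C.[CH3:4][Br:2]>>c1(CNC)noc(-c2cc([c:3]([O:1][CH3:4])c(c2)C(C)(C)C)C(C)(C)C)n1.[Br-:2]` as a single step in which O1 would attack C4 while Br2 would leave from the opposite side. In kind, the step is a halide displacement at carbon by an aryloxide. In the drawing, O1 is bonded to the ring carbon C3, and each ring carbon next to C3 bears a tert-butyl group. The carbon para to C3 bears a five-membered oxadiazole ring with a side chain. The bond O1-C4 forms and the bond C4-Br2 breaks.

For a strong, localised oxygen anion, the forecaster expected the electronic energy of the transition state to lie well under that of the isolated molecules. The anion at hand was not thought to be strong in that sense. The forecaster reasoned that its charge would be spread into the ring and further stabilised by the oxadiazole ring. It judged the anion a much weaker nucleophile than a simple alkoxide. The two tert-butyl groups should shield O1 and limit the stabilisation available to the transition state. They should also add a small energy penalty, and their polarisability should partly offset it. The forecaster concluded that the electronic energy of the transition state would lie slightly above or close to the separated species. It reasoned that combining two molecules into one would add a free-energy cost at standard pressure. The forecaster also reasoned that the stabilised anion would make the transition state more central than a hard alkoxide would. It guessed a length for each of C4-Br2 and O1-C4 from that picture.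

A neural network potential named OrbMol v2 yielded both geometries and energies. In what follows, gas-phase free energy (low modes after Grimme, 298 K, 1 atm) is meant, measured from the isolated molecules, unless noted. The reactants face a barrier of 26.2 kcal/mol. The blind guess of 15.0 kcal/mol for the barrier lies 11.2 kcal/mol under the calculated value. The step as drawn carries a reaction energy of 12.2 kcal/mol between the isolated, relaxed molecules of both sides. A single initial conformer lies behind the barrier.

Now the geometry. For the bonds, bond orders (Wiberg) and charges were computed with GFN2-xTB. The bromomethane of the reactant side has a C4-Br2 distance of 1.96 Å at the reactant end, and the optimised product has O1-C4 measuring 1.44 Å in the path's last minimum. Between these two pictures stands the transition state, with an angle O1-C4-Br2 of 177° in the transition state. The calculation assigns this saddle point a bond order of 0.40 for O1-C4 in the transition state, a bond order of 0.48 for C4-Br2 and a bond order of 1.29 for C3-O1. On the oxygen side of the methyl carbon, the saddle point shows O1-C4 at 1.92 Å at the transition state. The guess of 1.98 Å for O1-C4 is 0.06 Å longer than the calculated value. On the bromine side stands C4-Br2 at 2.47 Å in the transition structure. The forecast of 2.36 Å for C4-Br2 is 0.11 Å shorter than the calculated value. The potential was built to copy ωB97M-V in def2-TZVPD. In a polar solvent, which stabilises the halide ion, such an alkylation as a rule runs downhill; the uphill reaction energy holds for the gas phase.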